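Reading the structures in `C1CCCC(C1)[N:7]1Cc2nc(oc2CC1)-c1ccccn1.[CH3:4][Br:2]>>c1ccc(-c2nc3c(o2)CC[N@@+:7](C2CCCCC2)([CH3:4])C3)nc1.[Br-:2]` first: N7 carries a cyclohexyl group and two ring methylene carbons, and it has no hydrogen; C4 carries three hydrogens and Br2, and nothing else. The substrate also holds two further nitrogen atoms, one in each aromatic ring, and neither of them bears a label. Between the two sides N7-C4 forms and C4-Br2 breaks. In the product N7 bears a formal positive charge and carries four carbons, and Br2 stands alone as bromide. The change drawn is an SN2 attack on an alkyl halide by a tertiary amine.

Open questions for later me: how high is the saddle point above the reactants, what happens to that height when the kind of energy changes, and what happens to it when the zero changes?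

Convention first: energies are gas-phase electronic energy, counted from the separated molecules, where nothing else is named. The origin of both energies and geometries is the neural network potential OrbMol v2. This step has a barrier of 24.3 kcal/mol, in electronic energy, above the separate molecules. That is my reference number for the rest of these notes. The path started from a single starting conformer.

Next on the ladder, as far as my numbers go, is free energy, here with low modes after Grimme. That treatment counts each vibration as something between an oscillator and a free rotor, the softer the vibration the closer to the rotor. With it this step has a barrier of 37.7 kcal/mol, in free energy (low modes treated after Grimme, 1 atm and 298 K), above the separated molecules. On the scale of free energy, the barrier counted from the separate molecules lies 13.4 kcal/mol higher than in electronic energy.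

Then the second question, the zero. With two partners the zero has two candidates, and so far I have used the isolated molecules. The other candidate gives a barrier of 29.8 kcal/mol, in electronic energy, above the complex of both partners. Counting from the complex of both partners instead of the separated molecules puts 5.5 kcal/mol on the electronic barrier. Free energy with the other candidate comes out at a barrier of 32.1 kcal/mol, in free energy, above the two partners' complex. The potential imitates ωB97M-V with def2-TZVPD.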